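Question: for the step `FC(F)(F)c1ccc([N:3]=[N+:5]=[N-:4])cc1.CC(=O)[C:2]#[CH:1]>>CC(=O)[c:2]1[n:4][n:5][n:3](-c2ccc(C(F)(F)F)cc2)[cH:1]1`, which bonds change between which atoms, what barrier do two kinds of calculation give, and what allowance belongs on a next step of its class?

The azide `[N-:4]=[N+:5]=[N:3]c1ccc(C(F)(F)F)cc1` has N3 bonded to a benzene ring, and the trifluoromethyl group stands para to N3 on that ring. N5 is the central nitrogen of the azide, with a formal positive charge, and N4 is the terminal nitrogen, with a formal negative charge. The alkyne `[CH:1]#[C:2]C(C)=O` has C1 as its terminal carbon, bearing one hydrogen, and C2 as its inner carbon, bonded directly to the carbonyl carbon of an acetyl group.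

As drawn, from left to right, this step is a 1,3-dipolar cycloaddition of an azide to an alkyne.

The reacting ends of the azide are N3 and N4, and those of the alkyne are C1 and C2. Two bonds form: N3-C1 joins the aryl-bearing nitrogen to the hydrogen-bearing carbon, and N4-C2 joins the terminal nitrogen to the acetyl-bearing carbon. No bond breaks. N3-N5 drops to a single bond, N5-N4, drawn double in the azide, becomes a ring bond, and C1-C2 drops from a triple bond to a double bond.

New in the product `CC(=O)[c:2]1[cH:1][n:3](-c2ccc(C(F)(F)F)cc2)[n:5][n:4]1` is a five-membered ring of three nitrogens and two carbons, with neither formal charge left. N3 now bears the aryl group, C1 its hydrogen and C2 the acetyl group, while N4 and N5 carry no substituent.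

Both barriers are electronic energies in the gas phase, counted from the separated molecules, on geometries from B3LYP-D3(BJ)/def2-SVP.

+5.5 kcal/mol: by so much this step's barrier moves from B3LYP-D3(BJ)/def2-SVP, 11.9 kcal/mol, to ωB97M-V/def2-TZVP, 17.4 kcal/mol.

Of its class 131 steps are computed alike: for them that move has a median of +5.8 kcal/mol, and eight of ten lie between +5.1 kcal/mol and +6.7 kcal/mol: this step lies inside that span.

A next step of this class computed alike: its barrier at B3LYP-D3(BJ)/def2-SVP plus the class's median, give or take 0.9 kcal/mol, is what to expect at ωB97M-V/def2-TZVP: it held in eight of ten or more of these steps.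

For this step too the sum came within the allowance: 17.7 kcal/mol, 0.3 kcal/mol from its barrier at ωB97M-V/def2-TZVP; taken as it is, the barrier at B3LYP-D3(BJ)/def2-SVP misses that at ωB97M-V/def2-TZVP by 5.5 kcal/mol; this step is itself among the 131 steps counted.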